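What happens to the atoms of this step, bond by bond?

The groups at the reacting atoms can be read straight off the drawing: `C/[N:7]=[N+:6](\C)[N-:4]C(=O)C(F)(F)F.C1C[CH:2]=[CH:8]O1>>C[N:7]1[N:6](C)[N:4](C(=O)C(F)(F)F)[C@H:8]2OCC[C@@H:2]12`. As drawn, from left to right, this step is a 1,3-dipolar cycloaddition of an azimine to an alkene.

The azimine is an open chain of three nitrogens. N7 carries a methyl group and is double-bonded to N6. N6, the middle atom of the chain, carries another methyl group and the formal plus charge. N4 carries the formal minus charge and a trifluoroacetyl group, a carbonyl carbon bearing a trifluoromethyl group, and it is bonded to the chain through that carbonyl carbon. The alkene is a ring of five atoms, four of them carbon and one of them oxygen. Its double bond is C2-C8, and each of these two carbons carries one hydrogen. C8 is bonded to the ring oxygen, and C2 is bonded to a ring methylene group.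

The product side holds one molecule with two five-membered rings that share one bond. Two bonds form, N7-C2 and N4-C8, and they close a new ring through N7, N6, N4, C8 and C2. N7-N6 drops to a single bond. C2-C8 also drops to a single bond, and it is the bond shared by the two rings. The product is drawn with no formal charge on any nitrogen. C8 now bears both the ring oxygen and N4, while C2 bears N7 and the ring methylene group. Both carbons are drawn as stereocentres, each with a defined configuration.

One set of geometries, optimised at B3LYP-D3(BJ)/def2-SVP, serves both levels; all energies are electronic energies in the gas phase; by reaction energy is meant the difference between the separate, relaxed molecules of the two sides. The reaction energy of this step is -43.4 kcal/mol at B3LYP-D3(BJ)/def2-SVP, -44.5 kcal/mol at ωB97M-V/def2-TZVP; the shift is -1.1 kcal/mol. In this class, with 232 steps counted, the shift has its median at -1.5 kcal/mol; -2.9 kcal/mol to -0.2 kcal/mol holds eight of ten; among those counted, this step lies inside that span. For a further step of this class, take 1.5 kcal/mol off the value at B3LYP-D3(BJ)/def2-SVP, and the result estimates its reaction energy at ωB97M-V/def2-TZVP, usually to within 1.4 kcal/mol (how far the span above reaches from its median); such a margin covers the move from one level to the other and says nothing of the error left at the second. This step by the rule: -43.4 kcal/mol less 1.5 kcal/mol comes to -44.9 kcal/mol, where ωB97M-V/def2-TZVP gives -44.5 kcal/mol; the difference, 0.4 kcal/mol, is inside the margin.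

How often such an estimate holds was counted on some computed cases of the class; for further cases it may hold less often.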